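What is actually on the reacting atoms? In `O=[C:1]=[C:2](Cl)Cl`, C2 carries two chlorines and a double bond to C1, and C1 carries a doubly bonded oxygen. In `COC(OC)[CH:9]=[O:5]`, C9 carries a hydrogen and a double bond to O5, and its neighbouring carbon holds two methoxy groups. The product `COC(OC)[C@@H:9]1[C:2](Cl)(Cl)[C:1](=O)[O:5]1` has a four-membered ring of C1, C2, C9 and O5. C2-C9 forms and C1-O5 forms. C2-C1 drops to a single bond, and C9-O5 drops to a single bond.

A barrier for this step means little until its level is named. The saddle point and the minima on both sides were optimised at B3LYP-D3(BJ)/def2-SVP, and each further level is a single point on those geometries. How high is the barrier at the geometry's own level, and what does each single point give? Unless something else is named, an energy here is an electronic energy at B3LYP-D3(BJ)/def2-SVP in the gas phase, and a barrier is counted from the separated molecules. The calculation starts from a 13.3 kcal/mol barrier in electronic energy above the separated molecules at B3LYP-D3(BJ)/def2-SVP in the gas phase. What does a change of basis set alone bring? On those geometries the calculation has a 13.3 kcal/mol barrier in electronic energy above the separated molecules at B3LYP-D3(BJ)/6-31G(d)//B3LYP-D3(BJ)/def2-SVP in the gas phase. Now a different functional, with two basis sets in turn. Its first basis set brings a 16.8 kcal/mol barrier in electronic energy above the separated molecules at M06-2X/6-31G(d)//B3LYP-D3(BJ)/def2-SVP in the gas phase. Its second brings a 19.2 kcal/mol barrier in electronic energy above the separated molecules at M06-2X/6-311+G(d,p)//B3LYP-D3(BJ)/def2-SVP in the gas phase. One further functional remains, and on the same geometries it yields a 19.4 kcal/mol barrier in electronic energy above the separated molecules at ωB97M-V/def2-TZVP//B3LYP-D3(BJ)/def2-SVP in the gas phase.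

And what of the end of the step, the relaxed product? The starting level has a reaction energy of -43.8 kcal/mol in electronic energy between the separate, relaxed molecules of the two sides at B3LYP-D3(BJ)/def2-SVP in the gas phase. The second basis set has a reaction energy of -43.7 kcal/mol in electronic energy between the separate, relaxed molecules of the two sides at B3LYP-D3(BJ)/6-31G(d)//B3LYP-D3(BJ)/def2-SVP in the gas phase. The next functional has a reaction energy of -47.4 kcal/mol in electronic energy between the separate, relaxed molecules of the two sides at M06-2X/6-31G(d)//B3LYP-D3(BJ)/def2-SVP in the gas phase. With its second basis set there is a reaction energy of -44.0 kcal/mol in electronic energy between the separate, relaxed molecules of the two sides at M06-2X/6-311+G(d,p)//B3LYP-D3(BJ)/def2-SVP in the gas phase. The last functional has a reaction energy of -44.2 kcal/mol in electronic energy between the separate, relaxed molecules of the two sides at ωB97M-V/def2-TZVP//B3LYP-D3(BJ)/def2-SVP in the gas phase.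

How big is each difference in the barrier, level by level, in the same order? In electronic energy in the gas phase, the change from B3LYP-D3(BJ)/def2-SVP to B3LYP-D3(BJ)/6-31G(d)//B3LYP-D3(BJ)/def2-SVP moves the barrier, counted from the separated molecules, by 0.1 kcal/mol, which counts as about the same. For the next functional, in electronic energy in the gas phase, the change from B3LYP-D3(BJ)/def2-SVP to M06-2X/6-31G(d)//B3LYP-D3(BJ)/def2-SVP raises the barrier, counted from the separated molecules, by 3.6 kcal/mol. With its second basis set, in electronic energy in the gas phase, the change from B3LYP-D3(BJ)/def2-SVP to M06-2X/6-311+G(d,p)//B3LYP-D3(BJ)/def2-SVP raises the barrier, counted from the separated molecules, by 5.9 kcal/mol. For the last functional, in electronic energy in the gas phase, the change from B3LYP-D3(BJ)/def2-SVP to ωB97M-V/def2-TZVP//B3LYP-D3(BJ)/def2-SVP raises the barrier, counted from the separated molecules, by 6.1 kcal/mol.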